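What happens, bond by bond, when this selenide meets this peracid?

Let us take it slowly, and start from what the drawing alone tells us. The reaction as drawn is `C[Se:7]c1ccco1.CC(C)[C:6](=[O:9])[O:2][OH:4]>>C[Se@:7](c1ccco1)=[O:4].CC(C)[C:6]([OH:9])=[O:2]`. On the left, Se7 carries a methyl group and a furan ring, and it is bonded to the ring carbon next to the ring oxygen. The furan ring has five atoms, one of them oxygen. In the peracid, O4 carries H4 and is bonded to O2. O2 is bonded to C6, and C6 also carries the doubly bonded O9 and an isopropyl group.

The step drawn here, read from left to right, is an oxidation of a selenide to the selenoxide by a peracid.

Now compare the two sides of the drawing. Se7-O4 forms and H4-O9 forms, while O4-H4 breaks and O4-O2 breaks. As drawn, C6-O9 drops to a single bond, and O2-C6 rises to a double bond. The selenide ends as the selenoxide, with O4 doubly bonded to Se7. The peracid ends as a carboxylic acid, with O2 and O9 both on C6. The methyl group, the furan ring and the isopropyl group appear unchanged on both sides.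

Two conventions come in here, ahead of any numbers. The charges are IAO charges and the bond orders are of Wiberg's kind, in the IAO basis. Unless something else is named, an energy here is an electronic energy at B3LYP-D3(BJ)/def2-SVP in the gas phase and a barrier is counted from the complex of the two partners.

For O4 and H4, the place to begin is where the point at 3% of the stretch of the path in which the bonds change has an electronic energy at B3LYP-D3(BJ)/def2-SVP in the gas phase of 9.1 kcal/mol above the complex of the two partners, with 2.60 Å for Se7-O4 (bond order 0.08), 1.79 Å for H4-O9 (0.09), 0.99 Å for O4-H4 (0.75), 1.47 Å for O4-O2 (0.89).

Where does the transition state lie? The transition state is reached at 40% of the stretch of the path in which the bonds change. Its height is a barrier that comes to 14.2 kcal/mol above the complex of the two partners, in electronic energy at B3LYP-D3(BJ)/def2-SVP in the gas phase. Beside it stands a barrier that comes to 22.5 kcal/mol above the complex of the two partners, in electronic energy at ωB97M-V/def2-TZVP//B3LYP-D3(BJ)/def2-SVP in the gas phase.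

How far have the four bonds come there? The four forming and breaking bonds have made 25% of their change in bond order at the transition state, on average: by that measure (under 40% early, over 60% late) it is early; where it lies on the way, in per cent of the stretch, is another measure.

And how do Se7-O4 and O4-O2 stand against O4-H4 at that saddle point? Se7-O4 is further along than O4-H4 at the transition state, and at the transition state, O4-H4 is less advanced than O4-O2.

Do the bonds change together or one after the other? Along the path O4-H4 lags behind O4-O2, and along the path O4-H4 lags behind Se7-O4. Along the path H4-O9 and O4-H4 change together. The path has a single stage.

At H4 and O9, the place to look now is where the point at 100% of the stretch of the path in which the bonds change has an electronic energy at B3LYP-D3(BJ)/def2-SVP in the gas phase of 7.2 kcal/mol below the complex of the two partners, with 1.77 Å for Se7-O4 (bond order 1.04), 1.05 Å for H4-O9 (0.63), 1.50 Å for O4-H4 (0.22), 2.33 Å for O4-O2 (0.04).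

The point at 100% of that stretch is not the path's end: its energy stands 25.2 kcal/mol above the minimum at the product end of the path. The calculation gives a reaction energy of -32.4 kcal/mol between the minima at the two ends of the path, in electronic energy at B3LYP-D3(BJ)/def2-SVP in the gas phase.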